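The forecaster could see the drawn structures and the bonds that change, and it could see no energy and no length from the calculation. The reaction, with labels on the reacting atoms, is `COc1ccc([C@H](C(C)=O)[C@H]2C(=O)C(=O)[C@@H]2[N@@H+:6](CCC(C)(C)C)[C@:10](Oc2ccccc2)(OC(C)(C)C)[O-:2])cc1.c1ccc[c:7](=[O:1])[nH:8]1>>c1ccccc1O[C@:10]([N:6]([C@H]1C(=O)C([C@@H]1[C@@H](C(=O)C)c1ccc(OC)cc1)=O)CCC(C)(C)C)([OH:2])OC(C)(C)C.c1c[n:8][c:7](cc1)[OH:1]`. The step is a proton relay via 2-pyridone that turns a zwitterionic tetrahedral adduct into the neutral form. In the substrate N6 carries H6 and the positive charge, and O2 on C10 carries the negative charge. The pyridone holds H8 on N8, and O1 sits on C7. In the products the former H8 is bonded to O2 and the former H6 is bonded to O1. Two bonds form, O2-H8 and H6-O1, and two break, N6-H6 and N8-H8.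

The forecaster reasoned that in the gas phase an alkoxide one carbon from an ammonium centre would be very unfavourable. It expected the reactant side to lie high and neutralisation to be strongly downhill. The forecaster concluded that such a step should have a low barrier, even though the pyridone would have to pay for tautomerising. The forecaster judged that the alkoxide oxygen should be by far the strongest base present and that N8-H8 should be fairly acidic. The forecaster expected a concerted but asynchronous transfer, with H8 running ahead and O2-H8 close to a normal hydroxyl bond at the transition state. H6 should lag, and the forecaster pictured O1 pulling it off N6 as pyridonate character developed. It expected N6-H6 to be stretched well beyond its normal length.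

Behind both geometries and energies stands the neural network potential OrbMol v2. Energies are gas-phase electronic energy, counted from the reactant-side minimum; at the start of the path the molecules lie together as a single complex. The energy balance of the step comes to a reaction energy of -0.8 kcal/mol from one end of the path to the other, with the products still together as one complex. At this level, and from complex to complex, the step is less downhill than the forecaster expected. The transition state comes with a barrier of 6.7 kcal/mol. The blind forecast of 3.0 kcal/mol for the barrier lies 3.7 kcal/mol under the calculated value. Just one starting conformer and arrangement of the partners was followed.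

Now the geometry. GFN2-xTB supplied the Wiberg bond orders. The reactant side has an N6-H6 distance of 1.05 Å in the path's first minimum and an N8-H8 distance of 1.04 Å at the reactant end of the path. The product side has an O2-H8 separation of 1.00 Å at the product end and an H6-O1 distance of 0.99 Å at the end of the path.

At the transition state, the computation shows O2-H8 of length 1.43 Å at the saddle point. The forecast of 1.08 Å for O2-H8 is 0.35 Å shorter than the calculated value. The bond that H8 has to N8 shows N8-H8 measuring 1.10 Å at the saddle. For this hydrogen the computed structure shows a bond order of 0.21 for O2-H8 and a bond order of 0.67 for N8-H8. For the other hydrogen it has a bond order of 0.48 for H6-O1 and a bond order of 0.38 for N6-H6. H6 is thus further across, so the guess that H8 would run ahead and H6 lag did not hold. The two carbon-oxygen bonds beside the moving hydrogens show a bond order of 1.23 for C10-O2 and a bond order of 1.33 for O1-C7.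

That leaves the geometry around H6. Its new bond to O1 comes out with H6-O1 measuring 1.18 Å in the transition state. Its bond to N6 shows an N6-H6 separation of 1.35 Å at the transition state. The guess of 1.22 Å for N6-H6 is 0.13 Å shorter than the calculated value. The potential was fitted to ωB97M-V in def2-TZVPD. A correction fitted to DFT on like steps lowered the energy of the saddle point by three tenths of a kcal/mol. Zero-point energy is left out of the electronic energies, and a hydrogen moves in this step.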